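How high is the barrier of the step `CC(=O)N[c:1]1o[cH:8][cH:2][cH:3]1.FC(F)[CH:5]=[O:7]>>CC(=O)N[C@:1]12O[C@H:8]([CH:2]=[CH:3]1)[O:7][C@@H:5]2C(F)F`, and how does the quoted number depend on what is counted?

The acetamido group sits on C1, a carbon of the furan ring next to the ring oxygen, and C8 is the other carbon bonded to that oxygen. The difluoromethyl group sits on C5, the carbon of the aldehyde that is double-bonded to O7. The step drawn here, read from left to right, is a hetero-Diels-Alder reaction of a diene with a heterodienophile. The drawn structures show two new bonds, C1-C5 and C8-O7. C5-O7, C1-C3 and C2-C8 each drop to a single bond, and C3-C2 rises to a double bond. The reacting atoms form a ring of six atoms at the transition state, whose shape is endo with difluoromethyl as the reference group.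

The forecaster reasoned that the acetamido group would make the furan ring more reactive toward the aldehyde. It reasoned that the difluoromethyl group should make the aldehyde a better partner. The forecaster argued that joining C1 to C5 would cost something because the donor should concentrate nucleophilic character on C8. It expected a barrier above what the pairing alone would suggest. For the overall step, the forecaster reasoned that the furan ring would give up its stabilisation. It expected the new carbon-oxygen sigma bond to gain less than in an all-carbon case. The forecaster concluded that the acetal-type carbons should offset this and leave the product below the reactants.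

For the numbers, the level is ωB97M-V/def2-TZVP//B3LYP-D3(BJ)/def2-SVP in the gas phase, the energies are given in electronic energy and a barrier is counted from the separated molecules, unless something else is named. The calculation yields a barrier that comes to 16.3 kcal/mol above the separated molecules, in electronic energy at ωB97M-V/def2-TZVP//B3LYP-D3(BJ)/def2-SVP in the gas phase. The blind forecast of 25.0 kcal/mol for the barrier in electronic energy above the separated molecules at ωB97M-V/def2-TZVP//B3LYP-D3(BJ)/def2-SVP in the gas phase turned out 8.7 kcal/mol too high.

Zero-point energy is the vibrational energy that a molecule retains in its lowest vibrational state. Including it brings a barrier that comes to 17.7 kcal/mol above the separated molecules, in electronic energy with zero-point energy at ωB97M-V/def2-TZVP//B3LYP-D3(BJ)/def2-SVP in the gas phase. Enthalpy comes next, with a barrier that comes to 16.8 kcal/mol above the separated molecules, in enthalpy at ωB97M-V/def2-TZVP//B3LYP-D3(BJ)/def2-SVP in the gas phase. The next kind of energy brings a barrier that comes to 31.3 kcal/mol above the separated molecules, in free energy (harmonic, 1 atm) at ωB97M-V/def2-TZVP//B3LYP-D3(BJ)/def2-SVP in the gas phase. The low modes then lead to a barrier that comes to 31.9 kcal/mol above the separated molecules, in free energy (low modes after Grimme, 1 atm) at ωB97M-V/def2-TZVP//B3LYP-D3(BJ)/def2-SVP in the gas phase. The standard state leads to a barrier that comes to 30.0 kcal/mol above the separated molecules, in free energy (low modes after Grimme, 1 M) at ωB97M-V/def2-TZVP//B3LYP-D3(BJ)/def2-SVP in the gas phase.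

Turning to the level of theory, on the geometries optimised at B3LYP-D3(BJ)/def2-SVP, the saddle point's and those of the minima on both sides, the barrier in electronic energy above the separated molecules in the gas phase comes to 14.5 kcal/mol at B3LYP-D3(BJ)/def2-SVP, 16.6 kcal/mol at M06-2X/6-311+G(d,p), 18.2 kcal/mol at M06-2X/def2-TZVP, 14.4 kcal/mol at PBE0-D3(BJ)/def2-TZVP and 16.3 kcal/mol at ωB97M-V/def2-TZVP.

Continuum media come last. For the polar medium, the barrier, counted from the separated molecules, moves by 0.8 kcal/mol on the way from the gas phase into the SMD (solvation model based on density) continuum model of acetonitrile, at B3LYP-D3(BJ)/def2-SVP, in electronic energy: the two values count as about the same. For the other medium, the barrier, counted from the separated molecules, moves by 0.2 kcal/mol on the way from the gas phase into the SMD (solvation model based on density) continuum model of toluene, at B3LYP-D3(BJ)/def2-SVP, in electronic energy: the two values count as about the same.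

The path ends with a reaction energy that comes to 1.6 kcal/mol between the minima at the two ends of the path, in electronic energy at ωB97M-V/def2-TZVP//B3LYP-D3(BJ)/def2-SVP in the gas phase. The two sides show a reaction energy that comes to -5.3 kcal/mol between the separate, relaxed molecules of the two sides, in electronic energy at ωB97M-V/def2-TZVP//B3LYP-D3(BJ)/def2-SVP in the gas phase. The blind forecast of -9.0 kcal/mol for the reaction energy in electronic energy between the separate, relaxed molecules of the two sides at ωB97M-V/def2-TZVP//B3LYP-D3(BJ)/def2-SVP in the gas phase turned out 3.7 kcal/mol too low.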